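Start with what hangs on the reacting carbons. The two partners are the same molecule, `CC(C)=C=O`, and the drawing numbers them apart: `C[C:6](C)=[C:2]=O.C[C:3](C)=[C:8]=O>>C[C:6]1(C)[C:2](=O)[C:3](C)(C)[C:8]1=O`. C6 and C3 each carry two methyl groups. C2 and C8 carry no carbon group at all, only a doubly bonded oxygen on one side and the methyl-bearing carbon on the other. Reading across the arrow, C6-C8 forms and C2-C3 forms, while C6-C2 and C3-C8 each drop to a single bond. The product is a four-membered ring with its two carbonyl groups across from each other and its two dimethyl carbons across from each other.

The step drawn here, read from left to right, is a [2+2] cycloaddition of two ketenes to a cyclobutane-1,3-dione.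

From the structures alone, the forecaster reasoned that each oxygen-bearing carbon would act as the electrophilic end and each methyl-bearing carbon as the nucleophilic end. It expected the methyl groups to make C6 and C3 better donors and also to shield them. The forecaster thought the two partners would have to meet in a crossed, twisted approach, and that this would cost energy at the barrier. For the overall energy, the forecaster reasoned that two weak pi interactions would be traded for two carbon-carbon single bonds. It expected the change to ordinary ketones to add to the gain, and it expected the four methyl groups on the small ring to temper it.

Now to the numbers. For what comes next, barriers are counted from the separated molecules; unless something else is named they are given in electronic energy, in the gas phase, at ωB97M-V/def2-TZVP//B3LYP-D3(BJ)/def2-SVP. The calculation finds a barrier of 18.6 kcal/mol in electronic energy above the separated molecules at ωB97M-V/def2-TZVP//B3LYP-D3(BJ)/def2-SVP in the gas phase. As for the climb itself, the blind forecast of 26.0 kcal/mol for the barrier in electronic energy above the separated molecules at ωB97M-V/def2-TZVP//B3LYP-D3(BJ)/def2-SVP in the gas phase was 7.4 kcal/mol too high.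

That count starts from two molecules apart. Start from the complex they form, and the calculation shows a barrier of 22.5 kcal/mol in electronic energy above the complex of the two partners at ωB97M-V/def2-TZVP//B3LYP-D3(BJ)/def2-SVP in the gas phase. The two starting points can also be set side by side at the level that supplied the geometries. Counted from the complex of the two partners the barrier in electronic energy at B3LYP-D3(BJ)/def2-SVP in the gas phase is 5.7 kcal/mol higher than counted from the separated molecules. Keep basis-set superposition in mind: with a double-zeta basis, partners that sit close use each other's basis functions, so the complex and the saddle point both come out a few kcal/mol too low relative to the separated molecules.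

Next, keep the geometries and change only the method used to score them. Side by side, the barrier in electronic energy above the separated molecules in the gas phase, always with the saddle point and the minima on both sides as optimised at B3LYP-D3(BJ)/def2-SVP, comes to 14.9 kcal/mol at B3LYP-D3(BJ)/def2-SVP, 22.5 kcal/mol at B3LYP/6-31G(d), 17.7 kcal/mol at M06-2X/6-311+G(d,p), 18.6 kcal/mol at ωB97X-D/6-311+G(d,p) and 18.6 kcal/mol at ωB97M-V/def2-TZVP. Set against B3LYP-D3(BJ)/def2-SVP, B3LYP/6-31G(d)//B3LYP-D3(BJ)/def2-SVP raises the barrier, counted from the separated molecules, by 7.7 kcal/mol, both in electronic energy in the gas phase. In the same way, set against B3LYP-D3(BJ)/def2-SVP, M06-2X/6-311+G(d,p)//B3LYP-D3(BJ)/def2-SVP raises the barrier, counted from the separated molecules, by 2.9 kcal/mol, both in electronic energy in the gas phase. Likewise, set against B3LYP-D3(BJ)/def2-SVP, ωB97X-D/6-311+G(d,p)//B3LYP-D3(BJ)/def2-SVP raises the barrier, counted from the separated molecules, by 3.7 kcal/mol, both in electronic energy in the gas phase.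

That leaves where the step ends up. The path has a -30.3 kcal/mol reaction energy in electronic energy between the minima at the two ends of the path at ωB97M-V/def2-TZVP//B3LYP-D3(BJ)/def2-SVP in the gas phase. It also shows a -27.1 kcal/mol reaction energy in electronic energy between the minima at the two ends of the path at B3LYP-D3(BJ)/def2-SVP in the gas phase. The reaction has a -34.1 kcal/mol reaction energy in electronic energy between the separate, relaxed molecules of the two sides at ωB97M-V/def2-TZVP//B3LYP-D3(BJ)/def2-SVP in the gas phase. The blind forecast of -29.0 kcal/mol for the reaction energy in electronic energy between the separate, relaxed molecules of the two sides at ωB97M-V/def2-TZVP//B3LYP-D3(BJ)/def2-SVP in the gas phase was 5.1 kcal/mol too high.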